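`C1CO[B:5]([CH2:3][C:2]#[CH:9])O1.[CH2:7]=[O:4]>>C1CO[B:5]([O:4][CH2:7][CH:9]=[C:2]=[CH2:3])O1`

`C1CO[B:5]([CH2:3][C:2]#[CH:9])O1.C[CH:7]=[O:4]>>C[C@H:7]([CH:9]=[C:2]=[CH2:3])[O:4][B:5]1OCCO1`

One class holds both reactions shown: taken from left to right as drawn, either one is a propargylboration of an aldehyde, in which the far end of the triple bond takes the carbonyl carbon over a ring of six.

Both reactions start from the same boron compound, `C1CO[B:5]([CH2:3][C:2]#[CH:9])O1`, in which B5 sits in a ring of five atoms and carries a chain of three carbons, C3, C2 and C9, with a triple bond between C2 and C9. Beside it on the left-hand side stands one aldehyde: `[CH2:7]=[O:4]` in the hydrogen member and `C[CH:7]=[O:4]` in the methyl member, with O4 double-bonded to C7. On the right-hand side of each reaction stands a single molecule, `C1CO[B:5]([O:4][CH2:7][CH:9]=[C:2]=[CH2:3])O1` in the hydrogen member and `C[C@H:7]([CH:9]=[C:2]=[CH2:3])[O:4][B:5]1OCCO1` in the methyl member. In both, the right-hand side has two bonds that the left-hand side lacks: C9-C7, which joins the chain to the aldehyde carbon, and B5-O4, which puts the boron on the aldehyde oxygen. C3-B5 is gone. O4-C7 drops to a single bond, C9-C2 drops to a double bond, and C2-C3 rises to a double bond. The one group that differs stands on C7: a hydrogen in the hydrogen member, a methyl group in the methyl member. On the left-hand side C7 is the carbonyl carbon, and on the right-hand side it is the carbon between O4 and C9. On both sides the group sits directly on an atom whose bonds change.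

The four reaction energies are computed at B3LYP-D3(BJ)/def2-SVP for the gas phase; structures are not part of the comparison: reactants and products are those of B3LYP-D3(BJ)/def2-SVP, and so are the harmonic frequencies; which member has the lower, that is the more negative, reaction energy is said only for differences above 1.0 kcal/mol; one definition serves both members: right-hand side less left-hand side, taken between the separate, relaxed molecules of the two sides; each free energy is that of ideal gases at 1 atm and 298.15 K; two molecules end as one in both reactions: translation and rotation are given up for vibration, a loss of entropy that the free energy counts and the electronic energy does not.

For the reaction energy in electronic energy the calculation returns -51.0 kcal/mol for the hydrogen member and -45.6 kcal/mol for the methyl member; the two differ by 5.4 kcal/mol, with the hydrogen member the lower.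

Taken in free energy, the reaction energy is -34.7 kcal/mol in the hydrogen member's case and -28.9 kcal/mol in the methyl member's: the hydrogen member is lower in reaction energy by 5.8 kcal/mol.

On paper, the methyl member's reaction forwards and the hydrogen member's backwards add up to an exchange, whose energy is the methyl member's reaction energy less the hydrogen member's.

On going from electronic energy to free energy the reaction energy of the hydrogen member shifts by +16.3 kcal/mol, the one of the methyl member by +16.7 kcal/mol; the difference was +5.4 kcal/mol and becomes +5.8 kcal/mol: a change of 0.4 kcal/mol.

The count for this class covers 37 pairs built from 41 reactions: a reaction energy shifts by 16.4 kcal/mol in the median, a difference by 1.0 kcal/mol (sizes only); eight in ten differences change by 1.3 kcal/mol at most; of 26 pairs with a lower member in electronic energy, that member is still the lower in free energy in 23, the other one in none, and the call is too close in 3; this pair was itself counted for the class.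

For one more pair from the class, no correction is applied: the difference in electronic energy is taken over in free energy, and eight times out of ten that misses by 1.3 kcal/mol or less; in 23 of the 26 ranked pairs the lower member stays the same; for a single reaction energy the median shift is 16.4 kcal/mol: at least twice a difference's 1.0 kcal/mol; agreement between the two settings is counted; the accuracy of the harmonic treatment is a separate matter.

The rule, applied to this pair, misses by 0.4 kcal/mol, within the 1.3 kcal/mol allowed; and the hydrogen member keeps the lower reaction energy from electronic energy to free energy.

How often such an estimate holds was counted on some computed cases of the class; for further cases it may hold less often.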